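`N#Cc1cccc([C:3]#[N+:7][O-:9])c1.C[C:1]#[CH:2]`

Five atoms make the ring I have to watch: C3, N7 and O9 from one partner, C1 and C2 from the other. I write the step down as drawn: `N#Cc1cccc([C:3]#[N+:7][O-:9])c1.C[C:1]#[CH:2]>>C[c:1]1[c:3](-c2cccc(C#N)c2)[n:7][o:9][cH:2]1`. The step drawn here, read from left to right, is a 1,3-dipolar cycloaddition of a nitrile oxide to an alkyne.

Now I read the left side, one partner at a time. One partner is `N#Cc1cccc([C:3]#[N+:7][O-:9])c1`. C3 is triple-bonded to N7. N7 bears the positive charge. O9 is single-bonded to N7 and bears the negative charge. C3 also holds a benzene ring, and that ring carries a cyano group in the meta position. The cyano group stands outside the ring of atoms I am watching, and I set it aside.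

The other partner is `[CH:2]#[C:1]C`. C1 and C2 share a triple bond. C1 holds the methyl group, and C2 holds the hydrogen.

On the right I count what is new. Two bonds form: C3-C1 and O9-C2. N7 stays bonded to C3 and to O9, and C1 stays bonded to C2, so the drawn product has a closed ring of five atoms. The aryl group sits on C3 and the methyl group on C1.

That settles the drawing. I take the path next, starting from the reactant end. The path runs in one stage. Where on the path does the transition state lie? The transition state is reached at 25% of the stretch of the path in which the bonds change.

I need a scale for the energies now: energies are given in electronic energy at B3LYP-D3(BJ)/def2-SVP in the gas phase, unless something else is named, and a barrier is counted from the complex of the two partners. How high does the transition state stand? The calculation gives a barrier above the complex of the two partners, in electronic energy at B3LYP-D3(BJ)/def2-SVP in the gas phase that comes to 20.2 kcal/mol. Right beside it stands a barrier above the complex of the two partners, in electronic energy at ωB97M-V/def2-TZVP//B3LYP-D3(BJ)/def2-SVP in the gas phase that comes to 21.9 kcal/mol.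

For the bonds I need a gauge too: the bond orders are of Wiberg's kind, in the IAO basis. Is the transition state early or late? At the transition state the two forming bonds stand, on average, at 20% of their change in bond order; under 40% counts as early and over 60% as late, so it is early; the per cent of the stretch measures something else, the place on the way.

I move on along the path and keep my eyes on the two new bonds. How long are C3-C1 and O9-C2 at the next point I pick? At 52% of the stretch of the path in which the bonds change the electronic energy at B3LYP-D3(BJ)/def2-SVP in the gas phase is 6.2 kcal/mol above the complex of the two partners, with C3-C1 at 1.91 Å (bond order 0.68), O9-C2 at 2.02 Å (0.56). And further down the path, what do C3-C1 and O9-C2 show? At 96% of that stretch the energy is -58.4 kcal/mol, with C3-C1 at 1.50 Å (bond order 1.14), O9-C2 at 1.49 Å (1.04).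

The path goes on beyond the point at 96% of that stretch: the energy there is still 13.8 kcal/mol above the minimum at the product end of the path. The calculation gives a -72.2 kcal/mol reaction energy between the minima at the two ends of the path, in electronic energy at B3LYP-D3(BJ)/def2-SVP in the gas phase.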